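Start with the groups in `CC(C)(C)O/[CH:9]=[CH:1]/[O:8][CH2:5]/[CH:4]=[CH:3]\C`. C9 carries a tert-butoxy group and is double-bonded to C1, the carbon that bears O8. O8 is tied to the methylene carbon C5, and C5 is bonded to C4, which is double-bonded to C3. C3 carries a methyl group, drawn cis to C5 across that double bond.

This is an allyl vinyl ether, and the atoms from C9 round to C3 can enter a Claisen rearrangement. C9-C3 forms and O8-C5 breaks. C1-O8 rises to a double bond, C5-C4 rises to a double bond, C9-C1 drops to a single bond, and C4-C3 drops to a single bond. The result is an aldehyde at C1, with the tert-butoxy group on C9 and both the methyl group and a vinyl group on C3.

Both paths make and break these same bonds, from the same starting structure, through a ring of six atoms at the transition state. They go by different names, chair and boat. The chair path ends at `[CH2:5]=[CH:4][C@H:3](C)[C@@H:9]([CH:1]=[O:8])OC(C)(C)C` and the boat path at `[CH2:5]=[CH:4][C@H:3](C)[C@H:9]([CH:1]=[O:8])OC(C)(C)C`, two products that differ in the configuration at C9.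

The forecaster reasoned that the chair would be staggered about the forming bond and that the boat would eclipse the central atoms. The forecaster judged that nothing in this open-chain substrate would force a boat. The forecaster thought that the cis methyl group on C3 would have to sit pseudoaxial in the chair and could escape some of that in the boat. The tert-butoxy group on C9 should not tell the two apart. The forecaster expected that the chair path would have the lower barrier and that the cis methyl group would wear down the gap.

What follows is electronic energy at ωB97M-V/def2-TZVP on geometries from B3LYP-D3(BJ)/def2-SVP in the gas phase wherever nothing else is named, with each barrier counted from the reactant at its lowest located minimum. The blind forecast that the chair path would have the lower barrier holds: the barrier in electronic energy above the reactant at its lowest located minimum at ωB97M-V/def2-TZVP//B3LYP-D3(BJ)/def2-SVP in the gas phase on the chair path, 28.2 kcal/mol, is lower than that on the boat path, 35.5 kcal/mol. Concerning the size of the gap, the blind forecast of 2.5 kcal/mol for the gap by which the chair path would lie below the other, both barriers taken in electronic energy above the reactant at its lowest located minimum at ωB97M-V/def2-TZVP//B3LYP-D3(BJ)/def2-SVP in the gas phase, came out 4.8 kcal/mol too small.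

In the calculation, the barrier in electronic energy above the reactant at its lowest located minimum at ωB97M-V/def2-TZVP//B3LYP-D3(BJ)/def2-SVP in the gas phase of the chair path lies 7.3 kcal/mol below that of the boat path, and the chair path is favoured over the boat path, of the paths computed.

Next, the two products. The reaction energy in electronic energy between the separate, relaxed molecules of the two sides at ωB97M-V/def2-TZVP//B3LYP-D3(BJ)/def2-SVP in the gas phase on the boat path, -19.3 kcal/mol, and that on the chair path, -19.2 kcal/mol, are about the same.

How far have the bonds moved at each saddle point? Bond orders are Wiberg bond orders in the IAO basis, at B3LYP-D3(BJ)/def2-SVP. The two paths are about the same in the mean share of their change in bond order that the two forming and breaking bonds have made and the share of its change in bond order that C9-C3 has made, all at the transition state. As for where each transition state sits, the transition state is central in both paths.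

Take the chair path on its own: at the chair transition state, O8-C5 is further along than C9-C3. Now the boat path: at the boat transition state, O8-C5 is further along than C9-C3. Turning to the breaking bond O8-C5, the share of its change in bond order that O8-C5 has made at the boat transition state, 65%, is larger than that at the chair transition state, 59%. One more measure sets the two transition states apart: the synchronicity at the boat transition state, 0.50, is smaller than that at the chair transition state, 0.62.

One last pair of barriers comes from the method that supplied the geometries: the barrier in electronic energy above the reactant at its lowest located minimum at B3LYP-D3(BJ)/def2-SVP in the gas phase on the chair path, 21.0 kcal/mol, is lower than that on the boat path, 26.8 kcal/mol.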